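Notes to self on the breakdown of `O=C(O)ONO` into `O=C(O)O` and `N=O`. The forecaster saw only the drawn structures, the list of bonds that change, and the question asked. It saw no geometry and no energy from the calculation.

What the drawing says. The labelled reaction is `O=[C:6](O)[O:3][NH:4][OH:5]>>O=[C:6](O)[OH:5].[O:3]=[NH:4]`. C6 is the carboxyl carbon, and it carries a carbonyl oxygen, a hydroxyl group and O3. O3 is bonded to N4, and N4 carries a hydrogen and the hydroxyl oxygen O5. In the step C6-O5 forms, C6-O3 breaks and N4-O5 breaks. The atoms C6, O3, N4 and O5 are the reacting atoms. The hydrogens on N4 and O5 stay on the same atoms in the products.

Now the forecast. The forecaster pictured a shift of the carboxyl carbon from one oxygen to the other across the nitrogen, with all four reacting atoms in a small ring. The forecaster reasoned that acute angles at carbon and at nitrogen would make such a shift costly. It reasoned that the new bond would have to form at a carbon that is already trigonal and already bears two other oxygens. The forecaster thought that lone-pair donation from those oxygens would help the carbon somewhat, but that the cost of the ring would remain. The forecaster argued that no hydrogen transfer would ease the geometry, since both hydrogens would stay spectators. A costly climb was therefore expected. For the lengths, the forecaster expected the forming bond to be still long at the top, and it expected the breaking nitrogen-oxygen bond to be stretched past a normal single bond without being severed. On the position of the top, the forecaster thought that the energy released would pull it toward the reactant side, but that the amount of bond reorganisation would keep it in the middle.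

Now the computed geometry, bond by bond. The optimised saddle point has the reacting atoms in a ring of four, and the path runs in one stage. The new bond comes out as C6-O5 measuring 1.82 Å at the transition state, against C6-O5 measuring 1.38 Å at the product end of the path. On this length, the blind forecast of 1.95 Å for C6-O5 at the transition state is 0.13 Å longer than the calculated value and counts as a hit. The nitrogen-oxygen bond starts as N4-O5 measuring 1.38 Å at the reactant end of the path and is found as N4-O5 measuring 1.74 Å at the transition state. The forecast of 1.75 Å for N4-O5 is 0.01 Å longer than the calculated value and counts as a hit. For completeness, the other breaking bond goes from C6-O3 measuring 1.35 Å at the reactant end of the path to C6-O3 measuring 1.89 Å at the transition state.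

How far along is each bond? Convention for this part: charges are IAO charges and bond orders are Wiberg bond orders in the IAO basis, at B3LYP-D3(BJ)/def2-SVP. By that count C6-O5 stands at 43% of its change in bond order at the transition state, and N4-O5 stands at 43% of its change in bond order. For the old carbon-oxygen bond, C6-O3 stands at 67% of its change in bond order. Over all three, on average the three forming and breaking bonds stand at 51% of their change in bond order. Where the top sits: the blind forecast that the transition state would be central holds: the saddle point is central.

Last, the energies. Convention: the level is ωB97M-V/def2-TZVP//B3LYP-D3(BJ)/def2-SVP in the gas phase and the energies are given in electronic energy, unless something else is named; a barrier is counted from the minimum at the reactant end of the path. The two ends of the path are separated by a -8.2 kcal/mol reaction energy in electronic energy between the minima at the two ends of the path at ωB97M-V/def2-TZVP//B3LYP-D3(BJ)/def2-SVP in the gas phase. The climb itself is a 58.9 kcal/mol barrier in electronic energy above the minimum at the reactant end of the path at ωB97M-V/def2-TZVP//B3LYP-D3(BJ)/def2-SVP in the gas phase. Height of the climb: the blind forecast of 38.0 kcal/mol for the barrier in electronic energy above the minimum at the reactant end of the path at ωB97M-V/def2-TZVP//B3LYP-D3(BJ)/def2-SVP in the gas phase lies 20.9 kcal/mol under the calculated value.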